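Start with the drawing and with what hangs on the reacting atoms: `FC(F)(F)[C:5]([CH:1]=[CH2:8])=[O:6].C1CO[CH:4]=[CH:3]C1>>FC(F)(F)[C:5]1=[CH:1][CH2:8][C@H:4]2OCCC[C@H:3]2[O:6]1`.

On the left, `[CH2:8]=[CH:1][C:5](=[O:6])C(F)(F)F` is a small ketone. Its carbonyl carbon C5 carries the trifluoromethyl group and a vinyl group, and the carbonyl oxygen is O6. The vinyl group is made of C1 and C8: C1 has one hydrogen and is bonded to C5, while C8 is a methylene end with two hydrogens and no substituent. The partner, `[CH:3]1=[CH:4]OCCC1`, is a ring of six atoms holding one oxygen and three methylene groups. Its double bond is C4-C3, and each of these two carbons has one hydrogen. C4 is bonded directly to the ring oxygen, and C3 is bonded to a ring methylene group. So the two alkene carbons differ in their neighbours: oxygen on C4, carbon on C3.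

As drawn, from left to right, this step is a hetero-Diels-Alder reaction of a heterodiene with an alkene.

The four atoms O6, C5, C1 and C8 make up the heterodiene, and C4 and C3 are the two atoms of the alkene. Two bonds form. C8-C4 joins the methylene end to the carbon that bears the ring oxygen, and O6-C3 joins the carbonyl oxygen to the carbon that bears the ring methylene group. No bond breaks outright. C5-O6 drops to a single bond, C8-C1 drops to a single bond, and C4-C3 drops to a single bond. C1-C5 rises to a double bond.

The product, `FC(F)(F)[C:5]1=[CH:1][CH2:8][C@H:4]2OCCC[C@H:3]2[O:6]1`, has a new ring of six atoms, made of C5, C1, C8, C4, C3 and O6, and this ring shares C4 and C3 with the old one. The trifluoromethyl group stays on C5, which now carries O6 as a ring oxygen. C8 is a ring methylene group between C1 and C4. C4 and C3 each carry one oxygen and one hydrogen, and both are drawn as stereocentres.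

At the saddle point the reacting atoms form a ring of six atoms, and the shape is exo. The path runs from that saddle point down to both ends. How far along that path does the saddle point lie?

How far a bond has come means the share that it has made of its change in Wiberg bond order between the path's two ends; energies are electronic, at B3LYP-D3(BJ)/def2-SVP, in the gas phase, counted from the complex of the two partners. The step has a barrier of 25.9 kcal/mol and a reaction energy of -22.1 kcal/mol. At the saddle point C8-C4 measures 2.02 Å (bond order 0.48) and O6-C3 measures 2.14 Å (bond order 0.31). The 165 steps of its class, computed alike, have a median of 35% for how far the two forming bonds have come at the saddle point, and eight of ten lie between 28% and 42%; here it is 41% on the mean: this step lies at the upper edge of that span, within a point of its end. Of these steps the half with a reaction energy of -29.0 kcal/mol or under has its saddle points at a median of 30%, the other half at 39%: in this class the bonds have come less far at the saddle points of the more downhill steps; this step is of the less downhill half. Three classes computed alike, in the order of their median reaction energies, each with that median and with the median of how far the bonds have come at its saddle points: a diimide reduction of an alkyne, 67 steps: -89.5 kcal/mol, 15%; this step's class, 165 steps: -29.0 kcal/mol, 35%; a 1,3-shift of a silyl group from nitrogen to oxygen, 46 steps: +9.2 kcal/mol, 51%. Of every 100 steps of this step's class 63 have the bond in C8-C4's place further along at the saddle point, 0 the one in O6-C3's place, and in 37 the two are level or no call can be made; in this step C8-C4 is the further along. On a next step of this step's class allow for 7 points to either side of the class's median: eight of ten or more of its steps lie within that; less far the more downhill that next step is.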